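What has to be known before a number can be named? The forecaster thought first of the amino nitrogen attacking the imine carbon within one molecule. It reasoned that the lone pair on the neighbouring ring nitrogen would push toward the hydrazine nitrogen and help expel the amino group. The forecaster judged the electronics favourable. It reasoned that the nitrogen-nitrogen single bond to be given up was weak, and that the bonds made should roughly repay the bonds lost.

Where, then, would the cost come from? The forecaster argued that a ring of four atoms would force the attacking lone pair onto the carbon at a poor angle, and it expected the barrier to reflect that geometric penalty despite the helpful electronics. The forecaster reasoned that bond making and bond breaking would go hand in hand, so it expected a central transition state. It expected the breaking nitrogen-nitrogen bond to be stretched beyond its normal length, and it expected the forming carbon-nitrogen bond to be long but engaged. The breaking bond was expected to be the longer of the two.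

What do the drawn structures themselves say? The reactant is `[H]/N=[CH:7]/[NH:2][N:5](C)[NH2:8]`, and the products are `[H]/[N:2]=[N:5]/C` and `[H]/N=[CH:7]/[NH2:8]`. Between these pictures N8-C7 forms, N2-C7 breaks and N5-N8 breaks. The fourth side of the ring, N5-N2, rises to a double bond. The four reacting atoms are N8, C7, N2 and N5.

Whose numbers are to be trusted, and of what kind are they?

The saddle point and the energies are the RGD1 data set's: electronic energies at B3LYP-D3/TZVP in the gas phase, each side as the set optimised it, each molecule on its own. The set assigned the saddle point to this reaction with a trained classifier and reports no path followed from it at a DFT level. Bond orders (Wiberg, IAO basis) and IAO charges are ours, at B3LYP-D3(BJ)/def2-SVP on the set's geometries.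

How long are the three forming and breaking bonds in the ring? The calculation gives N8-C7 at 1.54 Å and N2-C7 at 1.82 Å and N5-N8 at 1.64 Å at the transition state. On the two bonds at C7: N8-C7 at the transition state, 1.54 Å, is shorter than N2-C7, 1.82 Å. Lengths alone do not tell how strongly the atoms are tied, and bond orders are the next thing to ask for. The calculation gives a bond order of 0.83 for N8-C7 at the transition state and a bond order of 1.13 for N5-N2. On the two breaking bonds: the bond order of N2-C7 at the transition state, 0.53, is smaller than that of N5-N8, 0.75.

How far has each bond come, as a share of its own change? On the bond that forms: N8-C7 has made 69% of its change in bond order at the transition state. On the two that break: N2-C7 has made 56% of its change in bond order, and N5-N8 has made 26% of its change in bond order. Set side by side, at the transition state, N8-C7 is further along than N5-N8, and N2-C7 is further along than N5-N8 at the transition state. Bond making and bond breaking thus go less closely hand in hand than the forecaster expected, with N5-N8 lagging behind. On the average of the three: the three forming and breaking bonds have made 51% of their change in bond order on average at the transition state.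

Where does the charge sit in the ring? The calculation puts 0.16 e on C7 and -0.48 e on N2. The other two ring atoms carry -0.08 e on N5 and -0.24 e on N8.

How high is the saddle point? The calculation gives a barrier of 60.9 kcal/mol above the reactant. What do the two sides differ by? The calculation gives a reaction energy of -1.8 kcal/mol. For the way back it gives a 62.7 kcal/mol reverse barrier above the separate products.

Now the verdicts, item by item. On the position of the transition state: the blind forecast that the transition state would be central holds: this is a central transition state. On the forming bond: the blind forecast of 1.85 Å for N8-C7 at the transition state came out 0.31 Å too long. On the breaking nitrogen-nitrogen bond: the forecast of 1.95 Å for N5-N8 came out 0.31 Å too long. On the height: the blind forecast of 42.0 kcal/mol for the barrier came out 18.9 kcal/mol too low.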